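I start from the bonds in `CS/[CH:3]=[CH:4]/[C:1](C)=[CH2:2].C[C:8]#[C:6]C#N>>CS[C@@H:3]1[CH:4]=[C:1](C)[CH2:2][C:6](C#N)=[C:8]1C`. C2-C6 has to form, and C3-C8 has to form. I look for a bond that breaks outright and find none in the drawing. C2-C1 drops to a single bond. C4-C3 drops to a single bond. C1-C4 rises to a double bond. C6-C8 is a triple bond in `CC#CC#N` and a double bond in `CS[C@@H]1C=C(C)CC(C#N)=C1C`.

As drawn, from left to right, this step is a Diels-Alder reaction with an alkyne as the dienophile.

I check the product atom by atom. Its ring holds six carbons: C3, C4, C1, C2, C6 and C8. C3 carries the sulfur with its methyl group. C6 carries the cyano group. C8 and C1 each carry a methyl group.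

Now I turn to the calculation. The saddle point and the minima on both sides were optimised at B3LYP-D3(BJ)/def2-SVP. At the saddle point the reacting atoms form a ring of six atoms. Every other level here is a single point on those structures. That leaves me two questions. How high is this saddle point? And what does each other level give for the same structures?

The setting, unless another is named: electronic energy, B3LYP-D3(BJ)/def2-SVP, the gas phase, with a barrier measured from the separated molecules. The calculation gives a barrier of 16.2 kcal/mol in electronic energy above the separated molecules at B3LYP-D3(BJ)/def2-SVP in the gas phase. For the whole step I write down a reaction energy of -65.1 kcal/mol in electronic energy between the separate, relaxed molecules of the two sides at B3LYP-D3(BJ)/def2-SVP in the gas phase.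

Now I leave the structures alone and change the level. I take B3LYP/6-31G(d) next. For the saddle point I now have a barrier of 26.6 kcal/mol in electronic energy above the separated molecules at B3LYP/6-31G(d)//B3LYP-D3(BJ)/def2-SVP in the gas phase. The whole step comes with a reaction energy of -54.0 kcal/mol in electronic energy between the separate, relaxed molecules of the two sides at B3LYP/6-31G(d)//B3LYP-D3(BJ)/def2-SVP in the gas phase. I write the shift down at once. In electronic energy in the gas phase, the change from B3LYP-D3(BJ)/def2-SVP to B3LYP/6-31G(d)//B3LYP-D3(BJ)/def2-SVP raises the barrier, counted from the separated molecules, by 10.4 kcal/mol.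

One level remains, and I treat it the same way. I move on to PBE0-D3(BJ)/def2-SVP. The saddle point now carries a barrier of 14.4 kcal/mol in electronic energy above the separated molecules at PBE0-D3(BJ)/def2-SVP//B3LYP-D3(BJ)/def2-SVP in the gas phase. For the whole step I note a reaction energy of -75.0 kcal/mol in electronic energy between the separate, relaxed molecules of the two sides at PBE0-D3(BJ)/def2-SVP//B3LYP-D3(BJ)/def2-SVP in the gas phase. Again I write the shift down. In electronic energy in the gas phase, the change from B3LYP-D3(BJ)/def2-SVP to PBE0-D3(BJ)/def2-SVP//B3LYP-D3(BJ)/def2-SVP lowers the barrier, counted from the separated molecules, by 1.8 kcal/mol.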